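What actually happens to the three-membered ring when `[H]/N=[C:5]1/C[C:4]1(C)[NH:2]C` meets `[CH2:9]=[NH:1]`?

The ring of atoms in which the bonds change is the place to begin: it has six members, C9, C5, C4, N2, H2 and N1, read round in turn. Written out with those labels, the reaction is `[H]/N=[C:5]1/C[C:4]1(C)[NH:2]C.[NH:1]=[CH2:9]>>[H]/N=[C:5](/C/[C:4](C)=[N:2]/C)[CH2:9][NH2:1]`.

Let us take the left side slowly. C5 and C4 belong to the three-membered ring of the amine, together with one methylene carbon. C5 carries a doubly bonded nitrogen, and that nitrogen bears one hydrogen. C4 carries a methyl group and N2, and N2 carries a methyl group and H2. The partner is simply N1 doubly bonded to C9, and C9 is a methylene end.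

On the right side the three-membered ring is gone. A chain runs from C9 through C5 and the methylene carbon to C4. C5 keeps its doubly bonded nitrogen, and N1 now holds the former H2.

Reading across, two bonds must form, C9-C5 and N1-H2, and two must break, C5-C4 and N2-H2. C4-N2 rises to a double bond, and C9-N1 drops to a single bond. H2 passes from N2 to N1, and C5 exchanges C4 for C9 as a bonded neighbour. All of these changes lie on the ring of six, and that leaves two questions open. Where along the path does the transition state lie? And do the bonds change together, or one after the other?

We need two conventions for the walk along the path. Energies are given in electronic energy at B3LYP-D3(BJ)/def2-SVP in the gas phase, unless something else is named, and a barrier is counted from the complex of the two partners. Also, by bond order is meant the Wiberg bond order in the IAO basis, by charge the IAO charge.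

Now look at the molecule near the reactant side of the stretch, at the pairs of atoms C9 with C5 and N1 with the former H2, and at the bonds C5-C4 and N2-H2. At 4% of the stretch of the path in which the bonds change the electronic energy at B3LYP-D3(BJ)/def2-SVP in the gas phase is 21.5 kcal/mol above the complex of the two partners, with C9-C5 at 2.47 Å (bond order 0.08), N1-H2 at 1.89 Å (0.07), C5-C4 at 1.62 Å (0.82), N2-H2 at 1.02 Å (0.84).

Next, look for the summit of the climb. Where is it? The transition state comes at 38% of the stretch of the path in which the bonds change, and judged by how far the bond changes have come, the transition state is early. How high is it? The climb comes out as a 31.6 kcal/mol barrier in electronic energy above the complex of the two partners at B3LYP-D3(BJ)/def2-SVP in the gas phase. Beside it stands a 38.2 kcal/mol barrier in electronic energy above the complex of the two partners at ωB97M-V/def2-TZVP//B3LYP-D3(BJ)/def2-SVP in the gas phase.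

Now for the sequence of the bonds. Take the ring bond C5-C4 as the reference, and set N1-H2 and N2-H2 beside it. Along the path N1-H2 lags behind C5-C4, and along the path N2-H2 lags behind C5-C4. What about the two bonds to H2 themselves? Along the path N2-H2 and N1-H2 change together. And how many stages does the path have? The path runs in one stage.

One more point remains: read the same four bonds again. At 99% of the stretch of the path in which the bonds change the electronic energy at B3LYP-D3(BJ)/def2-SVP in the gas phase is 25.7 kcal/mol below the complex of the two partners, with C9-C5 at 1.64 Å (bond order 0.93), N1-H2 at 1.02 Å (0.84), C5-C4 at 2.26 Å (0.04), N2-H2 at 1.82 Å (0.08). The point at 99% of that stretch is not the path's end: its energy stands 19.3 kcal/mol above the minimum at the product end of the path. The step has a reaction energy of -45.0 kcal/mol in electronic energy between the minima at the two ends of the path at B3LYP-D3(BJ)/def2-SVP in the gas phase.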